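Take this reaction and read the atoms before you reach for any energy: `O=[N+]([O-])c1cccc([C:8]#[N+:1][O-:9])c1.FC(F)(F)[C:2]#[CH:7]>>O=[N+]([O-])c1cccc(-[c:8]2[n:1][o:9][cH:7][c:2]2C(F)(F)F)c1`. On the left, C8 carries a benzene ring with a nitro group in the meta position. C8 is also joined to N1, and N1 carries O9. On the alkyne, C2 bears the trifluoromethyl group and C7 bears a hydrogen. What has to happen? C8-C2 forms and O9-C7 forms, so a ring closes. The ring of the product holds five atoms: C8, N1, O9, C7 and C2. The step drawn here, read from left to right, is a 1,3-dipolar cycloaddition of a nitrile oxide to an alkyne.

What would you expect from these groups alone? The forecaster reasoned that the trifluoromethyl group would lower the empty orbital of the alkyne. That should make the alkyne a better acceptor for the filled orbital of the dipole. The forecaster judged that the meta nitro group would act on the dipole in two opposed ways, and that these would roughly balance. A small net electronic advantage should then keep the barrier on the low side. The forecaster reasoned that two pi bonds would give way to two sigma bonds. It argued that the new ring would add a stabilization of its own. It concluded that the step should be exothermic.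

So how high is the barrier? Unless something else is named, barriers are counted from the separated molecules and given in electronic energy, in the gas phase, at ωB97M-V/def2-TZVP//B3LYP-D3(BJ)/def2-SVP. For this saddle point the calculation finds an 11.3 kcal/mol barrier in electronic energy above the separated molecules at ωB97M-V/def2-TZVP//B3LYP-D3(BJ)/def2-SVP in the gas phase. The blind forecast of 12.0 kcal/mol for the barrier in electronic energy above the separated molecules at ωB97M-V/def2-TZVP//B3LYP-D3(BJ)/def2-SVP in the gas phase proved 0.7 kcal/mol too high, which counts as a hit.

Now hold the structures still and change only the method. Keeping the structures of the saddle point and of the minima on both sides as B3LYP-D3(BJ)/def2-SVP gave them, the barrier in electronic energy above the separated molecules in the gas phase is 7.0 kcal/mol at B3LYP-D3(BJ)/def2-SVP, 5.2 kcal/mol at B3LYP-D3(BJ)/6-31G(d), 10.8 kcal/mol at B3LYP-D3(BJ)/def2-TZVP and 11.3 kcal/mol at ωB97M-V/def2-TZVP. What does each change do to the number from the geometry's own level? Set against B3LYP-D3(BJ)/def2-SVP, B3LYP-D3(BJ)/6-31G(d)//B3LYP-D3(BJ)/def2-SVP lowers the barrier, counted from the separated molecules, by 1.8 kcal/mol; both barriers are in electronic energy in the gas phase. The other basis set runs the opposite way: set against B3LYP-D3(BJ)/def2-SVP, B3LYP-D3(BJ)/def2-TZVP//B3LYP-D3(BJ)/def2-SVP raises the barrier, counted from the separated molecules, by 3.8 kcal/mol; both barriers are in electronic energy in the gas phase.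

Where does the step lead? The path ends at a reaction energy that comes to -84.5 kcal/mol in electronic energy between the minima at the two ends of the path at ωB97M-V/def2-TZVP//B3LYP-D3(BJ)/def2-SVP in the gas phase. The same path also shows a reaction energy that comes to -79.2 kcal/mol in electronic energy between the minima at the two ends of the path at B3LYP-D3(BJ)/def2-SVP in the gas phase. The separate molecules give a reaction energy that comes to -89.5 kcal/mol in electronic energy between the separate, relaxed molecules of the two sides at ωB97M-V/def2-TZVP//B3LYP-D3(BJ)/def2-SVP in the gas phase. The blind forecast of -76.0 kcal/mol for the reaction energy in electronic energy between the separate, relaxed molecules of the two sides at ωB97M-V/def2-TZVP//B3LYP-D3(BJ)/def2-SVP in the gas phase proved 13.5 kcal/mol too high.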